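`O=[C:3]1[CH2:5][C@H:2](C2CCC2)[CH2:8]1`

One thing changes between the two reactants: the group on C2. The cyclobutyl member `O=C1CC(C2CCC2)C1` has a cyclobutyl group there and the bromo member `O=C1CC(Br)C1` has a bromo group there; every other atom stays as it was. Each reactant has a four-membered ring holding a carbonyl group, and that ring comes apart into ketene `C=C=O` and an alkene, `C=CC1CCC1` for the cyclobutyl member and `C=CBr` for the bromo member. Full labelled step for the cyclobutyl member, for later reference: `O=[C:3]1[CH2:5][C@H:2](C2CCC2)[CH2:8]1>>O=[C:3]=[CH2:5].C1CC([CH:2]=[CH2:8])C1`. C5-C2 breaks and C8-C3 breaks. C5-C3 rises to a double bond, and so does C2-C8. The varied group therefore sits directly on a reacting atom, C2, which gives up one ring bond and keeps the other as its new double bond.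

Open questions for these notes. How high is the barrier with each group on C2? Which breaking bond has come further at each transition state? What charge sits on C2 there? Where does each reaction end?

Convention, written down once: the level is ωB97M-V/def2-TZVP//B3LYP-D3(BJ)/def2-SVP in the gas phase and the energies are given in electronic energy, unless something else is named; a barrier is counted from the reactant at its lowest located minimum. In the calculation, going from the bromo member to the cyclobutyl member lowers the barrier in electronic energy above the reactant at its lowest located minimum at ωB97M-V/def2-TZVP//B3LYP-D3(BJ)/def2-SVP in the gas phase by 9.4 kcal/mol, from 60.7 kcal/mol to 51.3 kcal/mol.

Now the two transition states, and the convention for them: charges are IAO charges and bond orders are Wiberg bond orders in the IAO basis, at B3LYP-D3(BJ)/def2-SVP. C5-C2 is the bond on the atom carrying the group, and it is the one to ask about, alongside the opposite ring bond C8-C3. At the transition state of the cyclobutyl member, C5-C2 is further along than C8-C3. Likewise, at the transition state of the bromo member, C5-C2 is further along than C8-C3. Position along the path: the transition state is central in both members. Bond by bond and atom by atom, the two members are about the same in the share of its change in bond order that C5-C2 has made, the share of its change in bond order that C8-C3 has made, the charge on C8 and the charge on C3, all at the transition state.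

That leaves the atoms of the breaking bond C5-C2. At C2, the site of the change, the charge on C2 at the transition state of the cyclobutyl member, 0.00 e, is more positive than that at the transition state of the bromo member, -0.13 e. At C5, the cyclobutyl member has C5 with a charge of -0.41 e at the transition state of the cyclobutyl member, and the bromo member has C5 with a charge of -0.39 e at the transition state of the bromo member.

Where does the step end? The reaction energy in electronic energy between the separate, relaxed molecules of the two sides at ωB97M-V/def2-TZVP//B3LYP-D3(BJ)/def2-SVP in the gas phase for the bromo member, 27.3 kcal/mol, and that for the cyclobutyl member, 26.8 kcal/mol, are about the same.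

One final look at the two barriers, from the geometry calculations: the barrier in electronic energy above the reactant at its lowest located minimum at B3LYP-D3(BJ)/def2-SVP in the gas phase for the bromo member, 53.8 kcal/mol, is higher than that for the cyclobutyl member, 46.0 kcal/mol.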